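The question is what barrier and what transition-state lengths belong to the step `CN(C)c1ccc(-c2nc3c(s2)[C@@H]([OH:3])CCC3)c(CO)c1.CN(C)c1cc[n+:1]([C:9](C)=O)cc1.CC(C)C(=O)[O-:7]>>CN(C)c1ccc(-c2nc3c(s2)[C@@H]([O:3][C:9](C)=O)CCC3)c(CO)c1.CC(C)C(=O)[OH:7].CN(C)c1cc[n:1]cc1`.

At first sight the forecaster pictured one single event, with O3 attacking the activated carbon C9 and O7 taking H3 as a general base. As drawn, the step is an acyl transfer from an acyl pyridinium ion to an alcohol, with a carboxylate taking the proton. The forecaster had the drawings, the changing bonds, the method and the questions, and no number.

In the gas phase the forecaster expected the reactant minimum to be a tight ion pair. The carboxylate was expected to sit close to the hydroxyl group and to the positively charged ring. The forecaster reasoned that this attraction would hold the reactants strongly, and that the barrier would have to pay for reorganising that contact. The forecaster judged the acetyl dimethylaminopyridinium a very strong electrophile, although the dimethylamino group should temper it by donating into the ring. In the gas phase the carboxylate should also be a strong base, and the alcohol oxygen should become alkoxide-like in its attack. The heteroaryl ring was thought to reduce the nucleophilicity of that oxygen slightly and to make its proton more acidic. The forecaster judged that these effects would fix a figure for the barrier.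

For the geometry, the forecaster reasoned that a step neutralising the ion pair should be strongly downhill and should favour a somewhat early transition state for the breaking of C9-N1. Even so, O3 should come close enough to C9 for real bonding, at a distance short of a van der Waals contact and longer than a finished ester bond. The forecaster also reasoned that proton transfer should run ahead of or alongside this bond formation, since a neutral alcohol would be a poor nucleophile and the carboxylate would pull hard on the proton. O3-H3 should therefore be clearly stretched, with H3 near the midpoint and slightly past it toward O7.

The zero is the minimum at the start of the path, in gas-phase electronic energy; at the start of the path the molecules lie together as a single complex. Energies and geometries were computed with OrbMol v2, a neural network potential. The potential mimics ωB97M-V/def2-TZVPD. Each electronic energy carries a correction from a small network trained on like steps at the potential's target DFT level. The climb comes out as a barrier of 10.2 kcal/mol, and the blind forecast of 11.0 kcal/mol for the barrier ended up 0.8 kcal/mol too high. The step also has a -14.3 kcal/mol reaction energy from one end of the path to the other, with the products together as one complex. The barrier starts from a single arrangement and conformer of the partners, and a lower one is not ruled out.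

The bond orders are of Wiberg's kind, from GFN2-xTB. The ester bond shows O3-C9 at 1.37 Å at the end of the path. Opposite that stands O3-C9 at 1.86 Å at the transition state, and the forecast of 1.75 Å for O3-C9 turned out 0.11 Å too short. The bond to the pyridine nitrogen has C9-N1 at 1.47 Å at the path's start and C9-N1 at 1.55 Å at the saddle. The bond orders of these two links are an O3-C9 bond order of 0.42 and a C9-N1 bond order of 0.78. On the carboxylate side of the proton the calculation returns an H3-O7 distance of 1.07 Å at the transition state and H3-O7 at 0.98 Å in the path's last minimum. The proton's two bond orders are an H3-O7 bond order of 0.62 at the transition state and an O3-H3 bond order of 0.21. The alcohol's own bond shows O3-H3 at 1.01 Å at the reactant end. Against that comes O3-H3 at 1.39 Å at the saddle point: the forecast of 1.25 Å for O3-H3 ended up 0.14 Å too short. Electronic energies include no zero-point energy, and a hydrogen moves in this step. The path ends with the pyridine off the carbon, and a shallow adduct in between cannot be ruled out at the reference level.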